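`CC[C@H:7]([C:9]#[CH:8])[O:3][CH:1]=[CH2:6]`

C6-C8 has to form and O3-C7 has to break: look for both bonds in `CC[C@H:7]([C:9]#[CH:8])[O:3][CH:1]=[CH2:6]>>CC[CH:7]=[C:9]=[CH:8][CH2:6][CH:1]=[O:3]`. As drawn, from left to right, this step is a propargyl Claisen-type [3,3]-sigmatropic rearrangement to an allene.

What are you looking at on the left? It is one molecule, an ether. O3 holds two carbons. One is C1, which carries a hydrogen and stands in a double bond to C6, a methylene end, so that side of the oxygen is a vinyl group. The other is C7, a stereocentre as drawn, which bears a hydrogen, an ethyl group and an alkyne unit. That alkyne runs from C9, joined to C7, across a triple bond to C8, a terminal carbon with one hydrogen. Follow the chain from C6 through C1, O3, C7 and C9 to C8 and you count five bonds between the two carbons that have to meet.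

What else has to change? Four bonds change their order. C1-O3 rises to a double bond, and C6-C1 drops to a single bond. C7-C9 rises to a double bond, and C9-C8 drops to a double bond. At the saddle point the reacting atoms form a ring of six atoms: C6, C1, O3, C7, C9 and C8.

And what is new on the right? You now have an open chain with an aldehyde group at C1 and an allene running through C7, C9 and C8. C7 bears its hydrogen and the ethyl group, with no stereo mark drawn, and C8 bears its hydrogen and the methylene C6, which links the allene to the aldehyde carbon.

Gas phase, electronic energies, barriers from the reactant at its lowest located minimum; the geometries come from B3LYP-D3(BJ)/def2-SVP. From B3LYP-D3(BJ)/def2-SVP to B3LYP-D3(BJ)/def2-TZVP this step's barrier goes from 26.4 kcal/mol to 25.5 kcal/mol: by -0.9 kcal/mol. Among the 112 steps of its class computed alike the median move is -1.1 kcal/mol; between -1.8 kcal/mol and +0.3 kcal/mol lie eight of ten: this step lies inside that span. What to allow for on a next step of this class computed alike: 1.4 kcal/mol around the barrier at B3LYP-D3(BJ)/def2-SVP with the class's median added, as in eight of ten or more of these steps. For this step the sum is 25.3 kcal/mol and the barrier at B3LYP-D3(BJ)/def2-TZVP 25.5 kcal/mol: 0.2 kcal/mol apart, within the allowance.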